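`C1COC([C@@H:7]2[N:1]=[CH:4][CH2:5]2)O1`

On C7 of the four-membered ring sits a dioxolane ring, attached through its carbon between the two oxygens, and the whole step as drawn is `C1COC([C@@H:7]2[N:1]=[CH:4][CH2:5]2)O1>>C1COC(/[CH:7]=[N:1]\[CH:4]=[CH2:5])O1`. The step drawn here, read from left to right, is a four-electron ring opening of a 1-azetine.

Reading the reactant around its ring: four atoms, C7, N1, C4 and C5, are joined in that order, and C5 is bonded back to C7. N1 and C4 share the one double bond of the ring, which makes N1 an imine nitrogen with C7 as its other neighbour. C7 is the saturated ring carbon next to that nitrogen: it bears one hydrogen, the dioxolane substituent, N1 and C5, and it is drawn as a stereocentre. C4 bears one hydrogen. C5 is a methylene carbon between C4 and C7. The dioxolane is a five-membered ring of three carbons and two oxygens. None of its bonds is among those that change, and its two oxygens stand on the carbon bonded to C7, one atom away from the reacting atoms. No charges are drawn anywhere, and reactant and product are isomers.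

Four bonds change in this step. C5-C7 breaks. C5-C4 rises to a double bond. N1-C7 rises to a double bond. C4-N1 drops to a single bond. No bond forms between atoms that were apart in the reactant, and every hydrogen stays on its atom.

The product is an open chain with two new double bonds and the C4-N1 single bond between them. C7 now bears the dioxolane ring and its hydrogen, with the dioxolane ring and C4 drawn on the same side of the double bond to N1, and C5 is a methylene end. The stereocentre at C7 is gone.

Both barriers count from the reactant at its lowest located minimum, at B3LYP-D3(BJ)/def2-SVP, with geometries and harmonic frequencies of that level, as an ideal gas at 298.15 K and 1 atm; in this class one molecule passes through the saddle point. The Gibbs free energy of activation is the electronic barrier plus the changes in zero-point energy and thermal enthalpy, plus the entropy term, which is minus the temperature times the change in entropy. This reaction's barrier: 35.7 kcal/mol in electronic energy, 34.1 kcal/mol in free energy; the correction is -1.6 kcal/mol. In the 329 reactions counted for this class the median correction is -1.6 kcal/mol, four in five from -2.4 kcal/mol to -1.1 kcal/mol; here it lies inside that range. A margin of 0.8 kcal/mol around the electronic barrier less 1.6 kcal/mol took in at least four in five of these reactions: keep it for a further reaction. 35.7 kcal/mol less 1.6 kcal/mol leaves 34.1 kcal/mol; computed: 34.1 kcal/mol; the gap, 0.0 kcal/mol, lies inside the margin.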